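`CC(C)[CH-:5][N+:2](C)(C)[CH2:7][CH3:9]`

Three bonds are in play on the board, H9-C5, H9-C9 and C7-N2, and here they are in the reaction as drawn: `CC(C)[CH-:5][N+:2](C)(C)[CH2:7][CH3:9]>>[CH2:9]=[CH2:7].CC(C)[CH2:5][N:2](C)C`. H9-C5 forms, and H9-C9 and C7-N2 break. C5 carries the formal negative charge and N2 the formal positive charge, and C7 and C9 are the two carbons of the ethyl group on N2. C9-C7 rises to a double bond. On the right we read `C=C` and `CC(C)[CH2:5][N:2](C)C`, with no formal charge left on C5 or N2.

As drawn, from left to right, this step is an alpha',beta elimination of a free ammonium ylide over five centres, the ylide carbon taking the beta hydrogen, giving an alkene and a tertiary amine.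

Let us put our questions up. How high is the saddle point that links these two ends? One saddle point can be quoted in several kinds of energy, so which number do we mean when we say "the barrier", and does it stay put as we pass from one kind to the next? And where does the step land once it is over the top?

We begin with the bare electronic energy. Unless something else is named, an energy here is an electronic energy at ωB97M-V/def2-TZVP on geometries from B3LYP-D3(BJ)/def2-SVP in the gas phase, and a barrier is counted from the reactant at its lowest located minimum. On that footing the calculation gives a 14.6 kcal/mol barrier in electronic energy above the reactant at its lowest located minimum at ωB97M-V/def2-TZVP//B3LYP-D3(BJ)/def2-SVP in the gas phase.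

Zero-point energy is the vibrational energy that a molecule retains even in its lowest vibrational state. Bringing that term in, we have a 12.9 kcal/mol barrier in electronic energy with zero-point energy above the reactant at its lowest located minimum at ωB97M-V/def2-TZVP//B3LYP-D3(BJ)/def2-SVP in the gas phase. Enthalpy comes next, with a 12.8 kcal/mol barrier in enthalpy above the reactant at its lowest located minimum at ωB97M-V/def2-TZVP//B3LYP-D3(BJ)/def2-SVP in the gas phase. Moving on to free energy, we write down a 12.8 kcal/mol barrier in free energy (harmonic, 1 atm) above the reactant at its lowest located minimum at ωB97M-V/def2-TZVP//B3LYP-D3(BJ)/def2-SVP in the gas phase. Written as a shift, going from electronic energy to free energy (harmonic, 1 atm) at B3LYP-D3(BJ)/def2-SVP in the gas phase lowers the barrier, counted from the reactant at its lowest located minimum, by 1.8 kcal/mol. Now for the treatment of the low modes, where the board shows a 13.0 kcal/mol barrier in free energy (low modes after Grimme, 1 atm) above the reactant at its lowest located minimum at ωB97M-V/def2-TZVP//B3LYP-D3(BJ)/def2-SVP in the gas phase.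

The standard state is the final change we make. For that treatment of the low modes, the new standard state gives a 13.0 kcal/mol barrier in free energy (low modes after Grimme, 1 M) above the reactant at its lowest located minimum at ωB97M-V/def2-TZVP//B3LYP-D3(BJ)/def2-SVP in the gas phase. For the harmonic treatment, the same change of standard state gives a 12.8 kcal/mol barrier in free energy (harmonic, 1 M) above the reactant at its lowest located minimum at ωB97M-V/def2-TZVP//B3LYP-D3(BJ)/def2-SVP in the gas phase.

Over the top, where does the step land? The path ends at a -42.0 kcal/mol reaction energy in electronic energy between the minima at the two ends of the path at ωB97M-V/def2-TZVP//B3LYP-D3(BJ)/def2-SVP in the gas phase. We also note a -46.9 kcal/mol reaction energy in electronic energy between the minima at the two ends of the path at B3LYP-D3(BJ)/def2-SVP in the gas phase.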